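I start at the reactant end, with every bond still as drawn. The molecule is `CC(C)[C@H:8]([O:4][CH:1]=[CH2:7])[CH:6]=[CH2:9]`. I read it atom by atom. O4 sits between C1 and C8. C1 carries a double bond to C7, a methylene end. C8 carries the isopropyl group and a vinyl group, in which C6 is joined to C9 by a double bond. I count the chain: C7, C1, O4, C8, C6, C9. Six atoms, a double bond at either end, the oxygen inside.

Now the product, `CC(C)/[CH:8]=[CH:6]/[CH2:9][CH2:7][CH:1]=[O:4]`. I compare it with the reactant, bond by bond. C7-C9 forms. O4-C8 breaks. C1-O4 rises to a double bond, and that gives the aldehyde. C8-C6 rises to a double bond, and that gives the new alkene next to the isopropyl group. C7-C1 drops to a single bond. C6-C9 drops to a single bond. Six bonds change, and they run round one ring of six atoms. The calculation finds that ring as a chair at the transition state.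

What is open? I write the questions down. Does the path stop anywhere between the two ends? Where on it does the transition state lie? How far have O4-C8 and C7-C9 each come there? How high is the climb?

I take the stops to begin with. The calculation finds that the path has a single stage. Good, I go on.

I need conventions before I read anything off. For the energies, barriers are counted from the minimum at the reactant end of the path; unless something else is named they are given in electronic energy, in the gas phase, at B3LYP-D3(BJ)/def2-SVP. For the bonds, the bond orders are of Wiberg's kind, in the IAO basis.

I step onto the path and look at the two ends of the chain and at the bond from oxygen to C8. The calculation finds that, 25% into the stretch of the path in which the bonds change, the electronic energy at B3LYP-D3(BJ)/def2-SVP in the gas phase stands at 20.9 kcal/mol above the minimum at the reactant end of the path; C7-C9 is 2.57 Å long (bond order 0.12), O4-C8 is 1.74 Å long (0.65).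

Next I want the top. Where is it? By the calculation, the transition state lies at 43% of the stretch of the path in which the bonds change. How is that placed in terms of the bonds? Here judged by how far the bond changes have come, the transition state is central. And which of the two bonds has come further there? The calculation says that O4-C8 is further along than C7-C9 at the transition state.

I can pin each of the two bonds to a mark of its own. For the bond that breaks, O4-C8 is half changed at 38% of the stretch of the path in which the bonds change. For the bond that forms, C7-C9 is half changed at 58% of that stretch.

Now the height. For the path itself the calculation gives a barrier of 24.8 kcal/mol in electronic energy above the minimum at the reactant end of the path at B3LYP-D3(BJ)/def2-SVP in the gas phase. Beside it the calculation gives a barrier of 30.8 kcal/mol in electronic energy above the minimum at the reactant end of the path at ωB97M-V/def2-TZVP//B3LYP-D3(BJ)/def2-SVP in the gas phase.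

One stop remains, on the product side of the top. I look again at the same two distances, the carbon ends and the oxygen with C8. There the calculation finds that, 74% into the stretch of the path in which the bonds change, the electronic energy at B3LYP-D3(BJ)/def2-SVP in the gas phase stands at 13.7 kcal/mol above the minimum at the reactant end of the path; C7-C9 is 1.97 Å long (bond order 0.71), O4-C8 is 2.23 Å long (0.12).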